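`C[C:7](C)(C/[CH:3]=[N:9]\O)[NH2:1]`

Ring of the reacting atoms at the saddle point: four of them, C7, C3, N9 and N1, in the step `C[C:7](C)(C/[CH:3]=[N:9]\O)[NH2:1]>>C[C:7]1(C)C[CH:3]1[N:9](O)[NH2:1]`. The bonds that change in this step: a carbon-carbon bond forms, a nitrogen-nitrogen bond forms, a carbon-nitrogen bond breaks and a carbon-nitrogen double bond becomes a single bond; the members of its class, steps that start from one molecule, drawn from two public data sets and recomputed here, share this pattern. The sorting looks at the changing bonds and at which of them share an atom, at nothing beyond in the molecule; the members hold up to 10 non-hydrogen atoms.

The reactant is an open-chain oxime with a primary amine at its far end. C7 is a quaternary carbon: it carries two methyl groups, the amino group through N1, and a methylene group. That methylene links C7 to C3, a carbon with one hydrogen and a double bond to N9. N9 carries the hydroxy group, and N1 carries two hydrogens. As drawn, C3 and C7 stand on either side of the methylene carbon, with no bond between them, and N1 has no bond to N9.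

Going by the labels, C7-N1 breaks and the amino group leaves C7. C7-C3 forms across the methylene carbon. N1-N9 forms, which puts the amino group on the oxime nitrogen. C3-N9 drops to a single bond.

New in the product is a cyclopropane ring of three carbons: C7, the methylene carbon and C3. C7 now bears its two methyl groups inside that ring, C3 bears one hydrogen and N9, and N9 bears the hydroxy group and N1.

Both barriers count from the minimum at the reactant end of the path, at B3LYP-D3(BJ)/def2-SVP in the gas phase, with geometries and harmonic frequencies of that level; in this class one molecule passes through the saddle point. At absolute zero the vibrations still hold energy, the zero-point energy; its change up to the saddle point corrects the electronic barrier. With zero-point energy the barrier of this step reads 95.7 kcal/mol, in electronic energy 98.4 kcal/mol: they differ by the correction, -2.7 kcal/mol. Among 32 steps of this class the correction runs from -3.3 kcal/mol to -1.8 kcal/mol in four cases of five, with -2.4 kcal/mol as its median; the step told here lies inside that range. To estimate a further step of this class, take 2.4 kcal/mol off its electronic barrier and expect to be within 0.9 kcal/mol, as for at least four in five counted steps. 98.4 kcal/mol less 2.4 kcal/mol leaves 96.0 kcal/mol; computed: 95.7 kcal/mol; the gap, 0.3 kcal/mol, lies inside the margin.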